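The starting molecule is an open chain of three carbons: a hydroxymethyl group at one end, a carbon-carbon double bond next to it with one hydroxyl on its inner carbon and two hydroxyls on its outer carbon. The reaction as drawn is `O[C:8]([OH:9])=[C:5](O)[CH2:4]O>>O[C:8](=[O:9])/[C:5](O)=[CH:4]\O.[H][H]`. It gives a carboxylic acid with an enol double bond, plus dihydrogen. H9-H4 forms, while C4-H4 and O9-H9 break. In the calculation, at the product end of the path the product molecules lie side by side in one complex.

In the order reactant end of the path, transition state, product end, the bonds that change have these Wiberg orders (IAO basis, at B3LYP-D3(BJ)/def2-SVP): H9-H4 0.00, 0.43, 0.99; C4-H4 0.92, 0.41, 0.00; O9-H9 0.84, 0.40, 0.00; C4-C5 0.99, 1.22, 1.56; C8-C5 1.68, 1.38, 1.09; C8-O9 1.00, 1.30, 1.62.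

A synchronicity of 1 would mean that the bonds that form or break (H9-H4, C4-H4 and O9-H9) have all gone through the same share of their change in bond order at the transition state; it is 0.93, and the bonds that only change their order are not counted in it.

The IAO charges on the named atoms, at B3LYP-D3(BJ)/def2-SVP, in e, again at the reactant end of the path, the transition state and the product end: H4 0.11, -0.07, -0.01; C4 -0.04, 0.11, 0.10; C5 0.13, 0.04, 0.04; C8 0.25, 0.38, 0.48; O9 -0.49, -0.49, -0.48; H9 0.36, 0.19, 0.00.

H4 is one of the two hydrogens on the carbon of the hydroxymethyl group, and H9 is the hydrogen of one hydroxyl on the outer alkene carbon; these two atoms end up as the dihydrogen molecule. For them the computed charges show that the two largest shifts toward negative charge among the named atoms on the way to the transition state are H4's and H9's: 0.18 e and 0.17 e. C4 is the carbon that H4 leaves, still carrying its own hydroxyl, and C8 is the carbon bearing O9 and a second hydroxyl, the one drawn as the acid carbon in the product. On the carbon side, among the named atoms C4 and C8 have become more positive on the way to the transition state, by 0.15 e and 0.13 e, more than any other.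

By the transition state the larger part of the shift in charge on the named atoms has taken place.

Reactant end of the path, transition state, product end: in that order, the sum of the Wiberg orders of the changing bonds that end at one atom: H4 (H9-H4 and C4-H4): 0.92, 0.84, 0.99, the transition state's neither the lowest nor the highest of the three by as much as 0.10; H9 (H9-H4 and O9-H9): 0.84, 0.83, 0.99, the transition state's neither the lowest nor the highest of the three by as much as 0.10; C4 (C4-H4 and C4-C5): 1.91, 1.63, 1.56, the transition state's neither the lowest nor the highest of the three by as much as 0.10; C8 (C8-C5 and C8-O9): 2.68, 2.68, 2.71, all three within 0.10 of each other.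

The reacting atoms H4, C4, C5, C8, O9 and H9 form a ring of six atoms at the transition state, and getting there costs a 47.7 kcal/mol barrier in electronic energy above the minimum at the reactant end of the path at ωB97M-V/def2-TZVP//B3LYP-D3(BJ)/def2-SVP in the gas phase.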